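The two reactants, `[CH2:6]=[CH:1][CH2:5][S:3][C:4](=[CH2:7])C1OCCO1` and `[CH2:6]=[CH:1][CH2:5][S:3][C:4](=[CH2:7])C(C)(C)C`, share one reacting frame. S3 carries an allyl chain running through C5 and C1 to the methylene end C6, and it is also bonded to C4, which carries the methylene end C7. The one difference sits on C4: a dioxolane ring, attached through the carbon between its two oxygen atoms, in the first reactant, a tert-butyl group in the second. The whole rearrangement is drawn in `C1COC([C:4]([S:3][CH2:5][CH:1]=[CH2:6])=[CH2:7])O1>>C1COC([C:4](=[S:3])[CH2:7][CH2:6][CH:1]=[CH2:5])O1` for the dioxolane member and in `CC(C)(C)[C:4]([S:3][CH2:5][CH:1]=[CH2:6])=[CH2:7]>>CC(C)(C)[C:4](=[S:3])[CH2:7][CH2:6][CH:1]=[CH2:5]` for the tert-butyl member. In each, C7-C6 forms and S3-C5 breaks. C4-S3 rises to a double bond while C7-C4 drops to a single bond, and at the far end of the chain C5-C1 rises to a double bond while C1-C6 drops to a single bond. C4 neither gains nor loses a bond of its own, yet it belongs to the ring of six reacting atoms, and both of its neighbours in that ring, S3 and C7, are atoms at which a bond is made or lost. The varied group therefore stands directly on a reacting atom, next to both ends of the bond change. What does exchanging it do to the barrier? Does it reach the forming bond, the breaking bond, or the charges on the reacting atoms? And where does each step end?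

Unless something else is named, an energy here is an electronic energy at ωB97M-V/def2-TZVP on geometries from B3LYP-D3(BJ)/def2-SVP in the gas phase, and a barrier is counted from the reactant at its lowest located minimum. For the exchange on C4, going from the tert-butyl member to the 1,3-dioxolan-2-yl member lowers the barrier in electronic energy above the reactant at its lowest located minimum at ωB97M-V/def2-TZVP//B3LYP-D3(BJ)/def2-SVP in the gas phase by 1.2 kcal/mol, from 25.9 kcal/mol to 24.7 kcal/mol.

Each transition state is a chair of the six reacting atoms. The bond orders are of Wiberg's kind, in the IAO basis and the charges are IAO charges, at B3LYP-D3(BJ)/def2-SVP. On the position along the path, the transition state is central in both members. The bonds to ask about next are those at the neighbours of C4: C7-C6 at one side and S3-C5 at the other. How far have these two come, how evenly do they change, and what charge sits on the carbons of the ring? The two members are about the same in the mean share of their change in bond order that the two forming and breaking bonds have made, the charge on C7, the charge on C5, the charge on C6 and the synchronicity, all at the transition state.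

The reacting atom still to examine is S3, bonded directly to C4. At this atom, the charge on S3 at the transition state of the tert-butyl member, -0.07 e, is more negative than that at the transition state of the 1,3-dioxolan-2-yl member, -0.03 e.

The step ends at `[CH2:5]=[CH:1][CH2:6][CH2:7][C:4](=[S:3])C1OCCO1` and `[CH2:5]=[CH:1][CH2:6][CH2:7][C:4](=[S:3])C(C)(C)C`, with the group still on C4 and S3 now doubly bonded to that carbon. How does each product lie relative to its reactant? The reaction energy in electronic energy between the separate, relaxed molecules of the two sides at ωB97M-V/def2-TZVP//B3LYP-D3(BJ)/def2-SVP in the gas phase for the 1,3-dioxolan-2-yl member, -1.6 kcal/mol, is higher than that for the tert-butyl member, -4.3 kcal/mol.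

A second view of the two barriers comes from the method that supplied the geometries. The barrier in electronic energy above the reactant at its lowest located minimum at B3LYP-D3(BJ)/def2-SVP in the gas phase for the tert-butyl member, 18.9 kcal/mol, and that for the 1,3-dioxolan-2-yl member, 18.0 kcal/mol, are about the same.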